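Look at what is drawn on the board: `Cl[c:9]1o[cH:4][cH:7][cH:3]1.c1coc(C[CH:2]=[O:6])c1>>Cl[C@@:9]12O[C@@H:4]([CH:7]=[CH:3]1)[C@H:2](Cc1ccco1)[O:6]2`. What sits on the reacting atoms? C9 carries the chlorine and is bonded to the ring oxygen of the furan, C4 is the unsubstituted carbon on the other side of that oxygen, and C3 and C7 lie between them. In the other molecule, C2 is the aldehyde carbon, double-bonded to O6 and joined to a methylene group that carries a second furan ring. Now the bonds. C4-C2 forms and C9-O6 forms. C7-C3 rises to a double bond, C4-C7 drops to a single bond, C3-C9 drops to a single bond and C2-O6 drops to a single bond. At the exo transition state the reacting atoms form a ring of six atoms. The step drawn here, read from left to right, is a hetero-Diels-Alder reaction of a diene with a heterodienophile.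

What would you guess with only these structures in hand? The forecaster reasoned that the furan ring would give up its aromatic stabilisation. The forecaster reasoned that the carbon-oxygen pi bond would be strong against the single bonds replacing it. The forecaster thought that these two costs would largely erase the gain from the new bonds. Some compensation should come from a carbon bearing chlorine between two oxygens. The forecaster concluded that the barrier should be high and that the reaction should end downhill in electronic energy.

How high is the barrier, then? First fix the convention: unless the sentence names something else, read every energy as electronic energy at ωB97M-V/def2-TZVP on geometries from B3LYP-D3(BJ)/def2-SVP in the gas phase and every barrier as measured from the separated molecules. On that footing the calculation gives a 21.8 kcal/mol barrier at ωB97M-V/def2-TZVP//B3LYP-D3(BJ)/def2-SVP in the gas phase, in electronic energy, above the separated molecules. The blind forecast of 26.0 kcal/mol for the barrier in electronic energy above the separated molecules at ωB97M-V/def2-TZVP//B3LYP-D3(BJ)/def2-SVP in the gas phase came out 4.2 kcal/mol too high.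

From where do you start counting? The two partners can also sit together in a complex, the minimum at the reactant end of the path. Start there and you have a 27.2 kcal/mol barrier at ωB97M-V/def2-TZVP//B3LYP-D3(BJ)/def2-SVP in the gas phase, in electronic energy, above the complex of the two partners. Counted from the complex of the two partners the barrier in electronic energy at B3LYP-D3(BJ)/def2-SVP in the gas phase is 6.9 kcal/mol higher than counted from the separated molecules. The depth of the complex is no sharp number here: in a double-zeta basis close partners borrow each other's basis functions, and that lowers both the complex and the transition state by a few kcal/mol against the separated molecules.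

Now hold the geometries fixed and change only the level. What do you get? The barrier in electronic energy above the separated molecules in the gas phase, always with the saddle point and the minima on both sides as optimised at B3LYP-D3(BJ)/def2-SVP, comes to 20.8 kcal/mol at B3LYP-D3(BJ)/def2-SVP, 26.2 kcal/mol at B3LYP/6-31G(d), 17.1 kcal/mol at PBE0-D3(BJ)/def2-SVP and 21.8 kcal/mol at ωB97M-V/def2-TZVP. Look at the first of the two shifts: in electronic energy in the gas phase, the change from B3LYP-D3(BJ)/def2-SVP to B3LYP/6-31G(d)//B3LYP-D3(BJ)/def2-SVP raises the barrier, counted from the separated molecules, by 5.4 kcal/mol. On the other side, in electronic energy in the gas phase, the change from B3LYP-D3(BJ)/def2-SVP to PBE0-D3(BJ)/def2-SVP//B3LYP-D3(BJ)/def2-SVP lowers the barrier, counted from the separated molecules, by 3.7 kcal/mol.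

Does a surrounding medium move the saddle point? Take the first solvent in its two continuum models: the barrier, counted from the separated molecules, moves by 0.4 kcal/mol on the way from the gas phase into a conductor-like polarizable continuum model of acetonitrile, at B3LYP-D3(BJ)/def2-SVP, in electronic energy: the two values count as about the same, and the barrier, counted from the separated molecules, moves by 0.3 kcal/mol on the way from the gas phase into the SMD (solvation model based on density) continuum model of acetonitrile, at B3LYP-D3(BJ)/def2-SVP, in electronic energy: the two values count as about the same. A second solvent comes next: the barrier, counted from the separated molecules, moves by 0.2 kcal/mol on the way from the gas phase into a conductor-like polarizable continuum model of toluene, at B3LYP-D3(BJ)/def2-SVP, in electronic energy: the two values count as about the same, and the barrier, counted from the separated molecules, moves by 0.2 kcal/mol on the way from the gas phase into the SMD (solvation model based on density) continuum model of toluene, at B3LYP-D3(BJ)/def2-SVP, in electronic energy: the two values count as about the same.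

Where does the step lead? The calculation arrives at a reaction energy of -3.7 kcal/mol at ωB97M-V/def2-TZVP//B3LYP-D3(BJ)/def2-SVP in the gas phase, in electronic energy, between the separate, relaxed molecules of the two sides. The blind forecast of -6.0 kcal/mol for the reaction energy in electronic energy between the separate, relaxed molecules of the two sides at ωB97M-V/def2-TZVP//B3LYP-D3(BJ)/def2-SVP in the gas phase came out 2.3 kcal/mol too low. The path itself has a reaction energy of 1.7 kcal/mol at ωB97M-V/def2-TZVP//B3LYP-D3(BJ)/def2-SVP in the gas phase, in electronic energy, between the minima at the two ends of the path. The same path also carries a reaction energy of 8.7 kcal/mol at B3LYP-D3(BJ)/def2-SVP in the gas phase, in electronic energy, between the minima at the two ends of the path.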